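`CC(=O)[N:2]=[S@@:7](C1CC1)[CH2:9][CH:5]=[CH2:3]`

An acetyl group sits on N2 and a cyclopropyl group on S7 in `CC(=O)[N:2]=[S@@:7](C1CC1)[CH2:9][CH:5]=[CH2:3]>>CC(=O)[N:2]([CH2:3][CH:5]=[CH2:9])[S:7]C1CC1`. As drawn, from left to right, this step is a [2,3] rearrangement of an allyl sulfilimine to an N-allyl sulfenamide. In the reactant, S7 has three neighbours: N2 through a drawn double bond, the attached ring carbon of the cyclopropyl group, and the methylene carbon C9. S7 is drawn there as a stereocentre. C9 is joined to C5, and C5 carries a double bond to the terminal methylene carbon C3. N2 has two neighbours in the reactant, S7 and the carbonyl carbon of the acetyl group. In the product, N2 has three neighbours: that carbonyl carbon, S7 and C3. The sulfur-nitrogen link is drawn single there. S7 has two neighbours in the product, N2 and the cyclopropyl ring carbon, and it carries no stereo mark. C3-N2 forms and C9-S7 breaks. C5-C9 rises to a double bond and C3-C5 drops to a single bond. C9 ends as the terminal methylene carbon of the allyl group on nitrogen. A solvent model enters by single points alone, on the geometries optimised in the gas phase; each barrier stands above the reactant at its lowest located minimum; barriers are told in electronic energy, at B3LYP-D3(BJ)/def2-SVP. This step's barrier stands at 17.2 kcal/mol in a conductor-like polarizable continuum model of acetonitrile and at 16.5 kcal/mol in the SMD (solvation model based on density) continuum model of acetonitrile, and the shift is -0.7 kcal/mol. Looking at all 43 counted steps of this class, the median shift of the barrier is -0.7 kcal/mol; eight of ten lie between -0.8 kcal/mol and -0.4 kcal/mol; this step belongs to those counted and lies within that span. When a further step of the class is taken up, the barrier in the conductor-like model of acetonitrile less 0.7 kcal/mol serves as the estimate of the one in the SMD model of acetonitrile, in most cases within 0.3 kcal/mol, the farthest that the span runs from its median; the margin is as wide as the shift scatters in the class and says nothing of a model's accuracy. For the step at hand, 17.2 kcal/mol less 0.7 kcal/mol gives 16.5 kcal/mol, the very value computed in the SMD model of acetonitrile, to the tenth; had nothing been taken off, 0.7 kcal/mol would lie between the two.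

How often such an estimate holds was counted on some computed cases of the class; for further cases it may hold less often.

On the same geometries the more reliable ωB97M-V/def2-TZVP puts this step's gas-phase barrier 11.4 kcal/mol higher than B3LYP-D3(BJ)/def2-SVP does.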